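`COC(=O)[C:7](S(C)(=O)=O)=[N+:6]=[N-:3].CO[C:5]#[CH:8]`

What does replacing the methoxy group on C5 of the alkyne by a chloro group do to the barrier of its ring closure with a diazo compound, and what differs at the transition state?

The methoxy member is drawn as `COC(=O)[C:7](S(C)(=O)=O)=[N+:6]=[N-:3].CO[C:5]#[CH:8]>>COC(=O)[C@:7]1(S(C)(=O)=O)[N:6]=[N:3][CH:8]=[C:5]1OC`. In the diazo partner `COC(=O)[C:7](S(C)(=O)=O)=[N+:6]=[N-:3]`, C7 carries an ester group and a methylsulfonyl group and also bears the two nitrogens N6 and N3. The alkyne `CO[C:5]#[CH:8]` has the methoxy group on C5 and a hydrogen on C8. The chloro member uses `Cl[C:5]#[CH:8]`, with chlorine on C5 and everything else unchanged. Two bonds form, C7-C5 and N3-C8, and the product `COC(=O)[C@:7]1(S(C)(=O)=O)[N:6]=[N:3][CH:8]=[C:5]1OC` holds a ring of five atoms: C7, N6, N3, C8 and C5. The varied group sits directly on C5, an atom that gains a bond, and next to C8, the other atom of the alkyne that gains one.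

From these structures the forecaster reasoned that the ester and methylsulfonyl groups on C7 would make the diazo partner the electron acceptor and the alkyne the electron donor. The forecaster pictured the filled alkyne orbital meeting the empty orbital of the dipole as the controlling interaction. The forecaster argued that the methoxy group would feed electron density strongly into the triple bond and raise its filled orbital. The forecaster thought that a chloro group would donate only weakly and pull density inductively, and that its alkyne would be a poorer donor. The forecaster concluded that the methoxy member would have the lower barrier and put a figure on the gap.

Energies are given in electronic energy at ωB97M-V/def2-TZVP//B3LYP-D3(BJ)/def2-SVP in the gas phase and a barrier is counted from the separated molecules, unless something else is named. The blind forecast that the methoxy member would have the lower barrier holds: the barrier in electronic energy above the separated molecules at ωB97M-V/def2-TZVP//B3LYP-D3(BJ)/def2-SVP in the gas phase for the chloro member, 23.0 kcal/mol, is higher than that for the methoxy member, 20.2 kcal/mol. On the size of the gap, the blind forecast of 4.0 kcal/mol for the gap by which the methoxy member would lie below the other, both barriers taken in electronic energy above the separated molecules at ωB97M-V/def2-TZVP//B3LYP-D3(BJ)/def2-SVP in the gas phase, came out 1.2 kcal/mol too large, which counts as a hit. Stated from one member to the other, the barrier in electronic energy above the separated molecules at ωB97M-V/def2-TZVP//B3LYP-D3(BJ)/def2-SVP in the gas phase of the chloro member lies 2.8 kcal/mol above that of the methoxy member.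

Now the two transition states, taken outward from the changed atom. Charges are IAO charges and bond orders are Wiberg bond orders in the IAO basis, at B3LYP-D3(BJ)/def2-SVP. The changed group stands on C5, and the charge on that atom is the place to begin. The charge on C5 at the transition state of the methoxy member, 0.13 e, is more positive than that at the transition state of the chloro member, -0.13 e. The new bond at C5 is C7-C5, and the other new bond of the ring is N3-C8. On these two bonds, C7-C5 and N3-C8 are about equally far along at the transition state of the chloro member. Across the pair, the two members are about the same in the mean share of their change in bond order that the two forming bonds have made, the charge on C7, the charge on N3 and the synchronicity, all at the transition state. As to the position on the path, the transition state is early in both members.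

Where the step ends is the next thing to ask. The reaction energy in electronic energy between the separate, relaxed molecules of the two sides at ωB97M-V/def2-TZVP//B3LYP-D3(BJ)/def2-SVP in the gas phase for the chloro member, -50.0 kcal/mol, is higher than that for the methoxy member, -56.5 kcal/mol.

Then comes C8, the alkyne carbon that bonds to N3. The charge on C8 at the transition state of the chloro member, -0.23 e, is more positive than that at the transition state of the methoxy member, -0.33 e.

Does the charge on C8 at the transition state go along with the barrier in this pair?

In this pair the lower barrier in electronic energy above the separated molecules at ωB97M-V/def2-TZVP//B3LYP-D3(BJ)/def2-SVP in the gas phase goes with the more negative charge on C8 at the transition state.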